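How far is the barrier of a step like this one corrected, and what margin do I keep on a further step of its kind?

Let us start from the drawing, where the groups on and beside the reacting atoms can be read off: `C[O:7][C:8](N)(O)[CH:6]=[C:9]=[NH:1]>>[H]/[N:1]=[C:9]([O:7]C)\[CH:6]=[C:8](\N)O`. A class here gathers steps in which the same bonds change; in this step a carbon-oxygen bond forms, a carbon-oxygen bond breaks, a carbon-carbon single bond becomes a double bond and a carbon-carbon double bond becomes a single bond; its fellow members are steps that start from one molecule, from two public data sets, recomputed here. Membership goes by the changing bonds and by which of them share an atom, not by what else the molecule bears; the largest member has 10 non-hydrogen atoms.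

Now to the molecule itself. C8 is a saturated carbon with four groups on it: the methoxy oxygen O7, an amino group, a hydroxy group and the chain atom C6. C6 bears one hydrogen, with a single bond to C8 and a double bond to C9. C9 has double bonds on both sides, to C6 and to N1, and carries no hydrogen and no further group. C6, C9 and N1 are the cumulated unit of a ketenimine, and N1 bears one hydrogen. The methyl group stands on O7.

In the step, the C8-O7 bond breaks and the C9-O7 bond forms. C9-C6 drops to a single bond, and C8-C6 rises to a double bond. At the saddle point O7, C8, C6 and C9 form a four-membered ring, and N1 lies outside it. In the product C9 bears the methoxy group, and C8 bears its amino and hydroxy groups on the new double bond to C6.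

Both barriers count from the minimum at the reactant end of the path, at B3LYP-D3(BJ)/def2-SVP in the gas phase, with geometries and harmonic frequencies of that level; in this class one molecule passes through the saddle point. The zero-point energy is the vibrational energy left at absolute zero; the saddle point's share less the starting point's is added to the electronic barrier. For this step the calculation gives 34.2 kcal/mol in electronic energy and 33.1 kcal/mol with zero-point energy: its correction is -1.1 kcal/mol. 284 of this class's steps give a median correction of -2.5 kcal/mol; their middle four fifths span -3.2 kcal/mol to -1.6 kcal/mol; the step told here lies over that range. On a further step of the class take 2.5 kcal/mol off the electronic barrier and keep a margin of 0.9 kcal/mol: that held in at least four of five counted steps. For this step the median correction gives 31.7 kcal/mol, the computed barrier 33.1 kcal/mol: a gap of 1.4 kcal/mol, outside the margin.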